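What the forecaster could see in this case was a pair of structures, the bonds that change, the level and the medium; what it could not see was any number from the calculation. The step is drawn as `c1(-c2cc(O)c(O)cc2)oc2c([c:5]([cH:2][c:4](O)c2CN2CCN(CC2)C)O)c(=O)c1O.[CH3:8]>>c12=[C:5]([C@@H:2]([CH3:8])[C:4](C(CN3CCN(CC3)C)=c1oc(-c1cc(c(cc1)O)O)c(O)c2=O)O)O`.

In kind, the step is an attack of a small carbon radical at a carbon of a six-membered aromatic ring.

In the substrate, C2 bears a hydrogen and stands between C4 and C5, each of which carries a hydroxyl group. The ring carbon next to C4 on its other side carries a methylene group, which links it to a nitrogen of a methylpiperazine ring. The same ring is fused to a six-membered ring that holds an oxygen atom, a carbonyl group, a hydroxyl group and a phenyl ring with two hydroxyl groups of its own. C2-C8 forms and no bond breaks. In the product as drawn, C2 holds both C8 and its hydrogen, and the unpaired electron stands on C4.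

The forecaster reasoned that the only cost would be a partial loss of aromatic stabilization. It reasoned that the gain from the forming sigma bond would offset that cost. The forecaster pictured a delocalized radical spread over C4, C5 and the pyranone carbonyl, but was mistaken about the carbonyl, which is attached meta to C2, whereas the radical spreads over the ortho and para carbons. It expected the fused pyranone to stabilize that radical and to make the ring less strongly aromatic than benzene. The forecaster thought the aminomethyl substituent too remote to matter much. It assumed no penalty at C2 for the incoming methyl group. The forecaster concluded that the barrier would lie somewhat below that of benzene. It reasoned that an exothermic step should have an early transition state. The forecaster expected C2-C8 to be long there.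

In what comes next, the zero is the separate molecules, in gas-phase electronic energy. OrbMol v2 (a neural network potential) supplied structures and energies.

For addition at C2 the computation shows a 7.6 kcal/mol barrier. The blind forecast of 6.0 kcal/mol for the barrier ended up 1.6 kcal/mol too low. For the step as a whole the computed result is a reaction energy that comes to -15.2 kcal/mol between the separate, relaxed molecules of both sides. The path began from one initial conformer.

Turning to the two ring bonds at C2, the reactant side shows a C4-C2 distance of 1.40 Å in the path's first minimum and a C2-C5 distance of 1.38 Å at the start of the path. The saddle point has a C4-C2 separation of 1.42 Å at the transition state and a C2-C5 distance of 1.40 Å at the saddle point. The product side has a C4-C2 length of 1.50 Å at the path's product end and a C2-C5 distance of 1.49 Å at the path's end.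

For the new bond, the product side carries C2-C8 measuring 1.54 Å in the path's last minimum. The saddle point itself has a C2-C8 length of 2.16 Å in the transition structure. The guess of 2.32 Å for C2-C8 was 0.16 Å too long. The potential was trained to match ωB97M-V with def2-TZVPD. The energy of the separated reactants was raised by four tenths of a kcal/mol, a correction fitted to DFT on like steps.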